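`CC(C)(C)O/[C:4](=[CH:8]/[CH:2]=[N:5]/C)[CH3:7]>>CC(C)(C)O[C:4](/[CH:8]=[CH:2]\[NH:5]C)=[CH2:7]`

`C/[N:5]=[CH:2]/[CH:8]=[C:4](/[N+](=O)[O-])[CH3:7]>>C[NH:5]/[CH:2]=[CH:8]\[C:4]([N+](=O)[O-])=[CH2:7]`

The pair shown is made of two reactions of a single class: each time, from left to right as drawn, a [1,5] sigmatropic shift of hydrogen from a methyl group, cis to the imine carbon and facing the lone pair of nitrogen, to the nitrogen of a 1-azadiene, giving a dienamine.

The single change between the two structures is the group on C4: a tert-butoxy group, joined through its oxygen, in the tert-butoxy member, and a nitro group, joined through its nitrogen, in the nitro member. On the left-hand side of each reaction stands the azadiene. N5 carries a methyl group and is double-bonded to C2, C2 is singly bonded to C8, and C8 is double-bonded to C4. C4 also holds the methyl carbon C7, and H7 is one of the hydrogens of C7. On the right-hand side of each stands the dienamine, with C7 as a methylene end and the former H7 on N5. The two reactions are the same in their bond changes. The right-hand side has the new bond H7-N5, and H7-C7 is lost. C7-C4 rises to a double bond, and so does C8-C2. C4-C8 drops to a single bond, and so does C2-N5. On both sides the varied group sits directly on C4, an atom of C7-C4 and of C4-C8. That places it next to C7, which holds H7 on the left-hand side, and three bonds from N5, which holds the former H7 on the right-hand side.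

Neither kind of energy has structures of its own: structures and harmonic frequencies are those of B3LYP-D3(BJ)/def2-SVP; neither the level nor the medium changes: each number is a reaction energy at B3LYP-D3(BJ)/def2-SVP in the gas phase; lower means further towards the negative; at 1.0 kcal/mol or less apart, two reaction energies are too close to call; either member's reaction energy is a difference between the reactant and the product, each at its lowest located minimum: right-hand side less left-hand side; each free energy is that of ideal gases at 1 atm and 298.15 K.

In electronic energy, 1.5 kcal/mol is computed as the reaction energy of the tert-butoxy member, 2.7 kcal/mol as that of the nitro member; the two differ by 1.2 kcal/mol, with the tert-butoxy member the lower.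

The reaction energies in free energy are 3.4 kcal/mol (the tert-butoxy member) and 3.6 kcal/mol (the nitro member); neither is named as the lower, since 0.2 kcal/mol is too close to call.

On paper, the nitro member's reaction forwards and the tert-butoxy member's backwards add up to an exchange, whose energy is the nitro member's reaction energy less the tert-butoxy member's.

The step from electronic energy to free energy changes the reaction energy of the tert-butoxy member by +1.9 kcal/mol and that of the nitro member by +0.9 kcal/mol; the difference reads +1.2 kcal/mol in electronic energy and +0.2 kcal/mol in free energy and so changes by 1.0 kcal/mol.

From 120 reactions of this class 146 pairs were formed and counted: 0.5 kcal/mol is the median size of a difference's change, 1.1 kcal/mol that of a reaction energy's shift; in eight pairs out of ten the change is 0.9 kcal/mol or less; a lower member is named in electronic energy in 95 pairs; in free energy that member stays lower in 80, gives way in none, and the call is too close in 15; the pairs counted for the class include this pair.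

In the case of one more pair from this class, the difference in electronic energy is kept as the estimate in free energy, with 0.9 kcal/mol either way covering eight cases out of ten; the lower member stays the lower in 80 of 95 pairs that can be ranked; a difference changes by 0.5 kcal/mol in the median, a reaction energy on its own shifts by 1.1 kcal/mol: at least twice as much; the 0.9 kcal/mol reflects how the differences scatter, not how accurate the harmonic treatment is.

This pair's own difference changes by 1.0 kcal/mol between the two settings, outside the rule's 0.9 kcal/mol; and a ranking is possible in electronic energy (the tert-butoxy member lower) but not in free energy.

How often such an estimate holds was counted on some computed cases of the class; for further cases it may hold less often.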